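In `C[Si](C)(C)C[C:4]1=[CH:8][CH2:9][C:3](=[O:1])[C@@H:6]1C>>C[Si](C)(C)C/[C:4](=[CH:6]/C)[CH:8]=[CH2:9].[C-:3]#[O+:1]`, the bonds at stake are C6-C3 and C9-C3, which both break, and the drawing shows no new bond between atoms that were apart. Both of them join the carbonyl carbon C3 to its neighbours in a five-membered ring of C3, C6, C4, C8 and C9. C6 carries a methyl group and C4 the trimethylsilylmethyl group. Once both bonds are gone, C3 leaves with O1 as carbon monoxide, and the four remaining ring carbons form an open chain. In that chain, C6-C4 rises to a double bond, C8-C9 rises to a double bond, and C4-C8 drops to a single bond, while in the carbon monoxide C3-O1 rises to a triple bond.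

The step drawn here, read from left to right, is a cheletropic loss of carbon monoxide from a cyclic ketone to a diene.

The structures leave the energies open. How high is the saddle point above the reactant? Where do the separated products lie relative to the reactant? And how far do these numbers differ from level to level? The sequence in which C6-C3 and C9-C3 give way is a separate question, and this discussion leaves it aside.

The saddle point and the minima on both sides were optimised at B3LYP-D3(BJ)/def2-SVP, and the two other levels are single points on those structures. The level is B3LYP-D3(BJ)/def2-SVP in the gas phase and the energies are given in electronic energy, unless something else is named; a barrier is counted from the reactant at its lowest located minimum. At the geometry's own level, the calculation finds a barrier in electronic energy above the reactant at its lowest located minimum at B3LYP-D3(BJ)/def2-SVP in the gas phase that comes to 57.0 kcal/mol. Between the two sides of the step lies a reaction energy in electronic energy between the separate, relaxed molecules of the two sides at B3LYP-D3(BJ)/def2-SVP in the gas phase that comes to 30.7 kcal/mol.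

Keeping the basis set and changing the functional leads to ωB97X-D/def2-SVP. This single point yields a barrier in electronic energy above the reactant at its lowest located minimum at ωB97X-D/def2-SVP//B3LYP-D3(BJ)/def2-SVP in the gas phase that comes to 66.1 kcal/mol. For the two sides of the step it yields a reaction energy in electronic energy between the separate, relaxed molecules of the two sides at ωB97X-D/def2-SVP//B3LYP-D3(BJ)/def2-SVP in the gas phase that comes to 35.6 kcal/mol. Set against B3LYP-D3(BJ)/def2-SVP, ωB97X-D/def2-SVP//B3LYP-D3(BJ)/def2-SVP raises the barrier, counted from the reactant at its lowest located minimum, by 9.1 kcal/mol, both in electronic energy in the gas phase.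

The remaining level, B3LYP/6-31G(d), has a different basis set as well. Its single point delivers a barrier in electronic energy above the reactant at its lowest located minimum at B3LYP/6-31G(d)//B3LYP-D3(BJ)/def2-SVP in the gas phase that comes to 55.5 kcal/mol. Between reactant and products it places a reaction energy in electronic energy between the separate, relaxed molecules of the two sides at B3LYP/6-31G(d)//B3LYP-D3(BJ)/def2-SVP in the gas phase that comes to 26.5 kcal/mol. Set against B3LYP-D3(BJ)/def2-SVP, B3LYP/6-31G(d)//B3LYP-D3(BJ)/def2-SVP lowers the barrier, counted from the reactant at its lowest located minimum, by 1.5 kcal/mol, both in electronic energy in the gas phase. Outside that comparison, ωB97M-V/def2-TZVP, which benchmarks usually find more accurate, gives this step a barrier of 60.0 kcal/mol and a reaction energy of +26.7 kcal/mol on the same geometries.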